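`O[C:6](O)=[O:5].O=[C:9]1[NH:3][CH:2]1O`

To make: C6-C2 and O5-H3; to break: C2-C9 and N3-H3; the reaction as drawn is `O[C:6](O)=[O:5].O=[C:9]1[NH:3][CH:2]1O>>O=[C:9]=[N:3][CH:2](O)[C:6](O)(O)[OH:5]`. The bonds that change in this step: a carbon-carbon bond forms, a hydrogen-oxygen bond forms, a carbon-carbon bond breaks, a hydrogen-nitrogen bond breaks, a carbon-nitrogen single bond becomes a double bond and a carbon-oxygen double bond becomes a single bond; the members of its class, steps that start from two molecules, drawn from a public data set and recomputed here, share this pattern. Membership goes by the changing bonds and by which of them share an atom, not by what else the molecules bear; the largest member has 10 non-hydrogen atoms.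

One molecule, `O[C:6](O)=[O:5]`, is carbonic acid: C6 carries a double bond to O5 and two hydroxyl groups. The other, `O=[C:9]1[NH:3][CH:2]1O`, is a three-membered ring of C2, N3 and C9. C9 bears the carbonyl oxygen. N3 is bonded to C9 and C2 and carries H3. C2 carries a hydroxyl group and one hydrogen.

On the carbonic acid side, C6-C2 forms and C6-O5 drops to a single bond. O5-H3 forms, and H3 is the hydrogen that came from N3. On the other side, N3-H3 breaks, C2-C9 breaks and opens the three-membered ring, and N3-C9 rises to a double bond. At the saddle point the reacting atoms form a ring of six atoms: C6, O5, H3, N3, C9, C2.

What is new in the product, `O=[C:9]=[N:3][CH:2](O)[C:6](O)(O)[OH:5]`, is an open chain with an isocyanate group at one end, where C9 is double-bonded to N3 and to its oxygen. N3 bears no hydrogen now. C2 now bears N3, C6, a hydroxyl group and a hydrogen, and C6 bears three hydroxyl groups, one of them O5 with the former H3.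

In this class two molecules meet at the saddle point; its barriers here are measured from the separated molecules, at B3LYP-D3(BJ)/def2-SVP, on that level's own geometries and harmonic frequencies, each gas ideal at 1 atm, 298.15 K. Three terms lead from the electronic barrier to the free energy of activation: zero-point energy, thermal enthalpy, and minus the temperature times the entropy, each as a change. This step's barrier is 31.5 kcal/mol in electronic energy and 41.5 kcal/mol in free energy: a correction of +10.0 kcal/mol. The entropy term alone comes to +10.9 kcal/mol: at the saddle point two molecules move as one unit, and free motion has turned into vibration. 92 steps of the class are counted: their median correction is +11.3 kcal/mol, and four of five run from +9.6 kcal/mol to +12.6 kcal/mol; this step's correction lies inside that range. A margin of 1.7 kcal/mol around the electronic barrier plus 11.3 kcal/mol took in at least four in five of these steps: keep it for a further step. Tried on this step: 31.5 kcal/mol and 11.3 kcal/mol add up to 42.8 kcal/mol; the calculation gives 41.5 kcal/mol: 1.3 kcal/mol off, inside the margin. With the geometries unchanged, a better level, ωB97M-V/def2-TZVP, gives this step an electronic barrier of 40.6 kcal/mol.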